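`C=CCCCCCC#CC#C[C@@H](C[C:7](C)=[O:5])[OH:6].[RuH:3]<-1<-2<-3<-4<-56(<-[NH:8](CC[O:4]6)C)<-[c]6([cH]5[c]4([cH]1[c]2(C)[cH]63)C)C`

Plenty stays the same on both sides of this step. The long tail with its terminal alkene keeps its place, the diyne next to it is untouched, the alcohol carrying H6 stays an alcohol with its stereocentre as drawn, and the mesitylene ring stays on Ru3. Here is the whole step: `C=CCCCCCC#CC#C[C@@H](C[C:7](C)=[O:5])[OH:6].[RuH:3]<-1<-2<-3<-4<-56(<-[NH:8](CC[O:4]6)C)<-[c]6([cH]5[c]4([cH]1[c]2(C)[cH]63)C)C>>C=CCCCCCC#CC#C[C@@H](C[C@H:7](C)[OH:5])[OH:6].[Ru:3]<-1<-2<-3<-4<-56(<-[cH]7[c]5([cH]4[c]1(C)[cH]2[c]73C)C)[O:4]CC[N:8]6C`. On the starting side the organic partner is a methyl ketone, with C7 double bonded to O5 and carrying a methyl group. On the product side it is a diol, and C7 has become a new stereocentre.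

What happens here is the reduction of a carbonyl group by a ruthenium hydride and the amine bound beside it. At the start Ru3 bears mesitylene and an amino alkoxide. Ru3 also carries the hydride H3, N8 carries H8 and a methyl group, and an ethylene bridge ties N8 to O4, giving a chelate ring that contains Ru3. On the product side the same chelate holds, with N8 now an amido nitrogen. The origin of the geometries and energies is a neural network potential, OrbMol v2. As drawn, C7-H3 and O5-H8 form while Ru3-H3 and N8-H8 break. H3 is the hydride here, and H8 is the proton.

Now for what the drawing leaves open. Are the ketone and the ruthenium complex one unit at the ends, or two separate molecules? At the start and at the end the two drawn molecules make up a single complex. Do H3 and H8 cross in a single passage, or does something sit between? The path runs through to the alcohol, and it is less sure that no ion pair, with the hydride alone moved, lies on the way behind a saddle point of its own. Which lengths can be given at the outset and at the finish? No bond lengths are given for the start and the end, as too few were checked. And what does the spare hydroxyl do while all this goes on, with O4 sitting on the metal? The distance H6···O4 goes from 1.6 Å through 1.7 Å at the top to 1.8 Å.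

Now the top itself. At the saddle point the hydride lies nearer to carbon than to the metal but still bridges both, and the proton is on the move. For the hydride, C7-H3 is 1.22 Å at the top, and Ru3-H3 is 1.89 Å at the top. For the proton, N8-H8 comes to 1.16 Å at the top, and O5-H8 is 1.35 Å at the top. The two travelling hydrogens each sit in a bridge: the angle Ru3-H3-C7 is 148° at the top, and at the top the angle N8-H8-O5 comes to 168°. Around the frame, O5-C7 reads 1.33 Å at the top, and at the top Ru3-N8 comes to 2.11 Å.

Energies next. OrbMol v2 imitates ωB97M-V/def2-TZVPD, and a small network trained at this level on similar steps corrected the electronic energies. Zero-point energy is missing from the electronic energies, and a hydrogen moves in this step. Counting starts at the starting minimum, in gas-phase electronic energy. The path crosses a saddle point 14.2 kcal/mol above the start. The barrier counts from a single conformer and arrangement of the partners, and a lower one may exist. Counted from the start, the final form is 2.3 kcal/mol higher.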